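The first molecule, `C/[C:6](c1ccc([N+](=O)[O-])cc1)=[S+:8]\[O-:9]`, has two groups on C6: a methyl group and a nitrophenyl ring. C6 is double-bonded to S8, and S8 carries O9, with a formal positive charge on sulfur and a formal negative charge on oxygen. The chain C6, S8, O9 has a carbon at one end and an oxygen at the other. The second molecule, `FC(F)(F)[C:1]#[CH:2]`, is an alkyne. Its C1 bears the trifluoromethyl group and its C2 bears a hydrogen, so the two ends of the triple bond differ.

Which atoms can meet? C6 and O9 must each find an alkyne carbon, and there are two ways to pair them. On the path named substituted carbon at oxygen, C6-C2 and O9-C1 form: `C/[C:6](c1ccc([N+](=O)[O-])cc1)=[S+:8]\[O-:9].FC(F)(F)[C:1]#[CH:2]>>C[C@@:6]1(c2ccc([N+](=O)[O-])cc2)[S:8][O:9][C:1](C(F)(F)F)=[CH:2]1`. On the path named substituted carbon at carbon, C6-C1 and O9-C2 form: `C/[C:6](c1ccc([N+](=O)[O-])cc1)=[S+:8]\[O-:9].FC(F)(F)[C:1]#[CH:2]>>C[C@@:6]1(c2ccc([N+](=O)[O-])cc2)[S:8][O:9][CH:2]=[C:1]1C(F)(F)F`. Each path forms two new bonds and closes a ring of five atoms holding C6, S8, O9, C1 and C2. In both products C6-S8 is drawn as a single bond and C1-C2 as a double bond.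

Which pairing would one expect from the structures alone? The forecaster reasoned that the filled orbital of the chain would have its largest coefficient on C6. It reasoned that the trifluoromethyl group would leave the largest empty-orbital coefficient on C2. The forecaster judged that the matched pairing would be C6 with C2 and O9 with C1. The forecaster argued that the small hydrogen on C2 would be easier to place next to the methyl and nitrophenyl groups of C6 than the trifluoromethyl carbon C1 would be. The forecaster expected that the substituted carbon at oxygen path would have the lower barrier, and it guessed a definite size for the gap.

For the energies, unless something else is named, an energy here is an electronic energy at ωB97M-V/def2-TZVP on geometries from B3LYP-D3(BJ)/def2-SVP in the gas phase, and a barrier is counted from the separated molecules. On the order of the two barriers, the blind forecast that the substituted carbon at oxygen path would have the lower barrier does not hold: the barrier in electronic energy above the separated molecules at ωB97M-V/def2-TZVP//B3LYP-D3(BJ)/def2-SVP in the gas phase on the substituted carbon at carbon path, 17.7 kcal/mol, is lower than that on the substituted carbon at oxygen path, 20.0 kcal/mol. The blind forecast of 4.0 kcal/mol for the gap by which the substituted carbon at oxygen path would lie below the other, both barriers taken in electronic energy above the separated molecules at ωB97M-V/def2-TZVP//B3LYP-D3(BJ)/def2-SVP in the gas phase, came out 6.3 kcal/mol too large.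

What do the two saddle points look like? At each of them the reacting atoms form a ring of five atoms. Bond orders are Wiberg bond orders in the IAO basis, at B3LYP-D3(BJ)/def2-SVP.

Take the pairing of C6 with C2 and O9 with C1: the transition state shows lengths of 2.25 Å for C6-C2 and 2.09 Å for O9-C1 at the transition state of the substituted carbon at oxygen path. C6-C2 has covered 32% of the way to its product bond order, and O9-C1 has covered 28% of the way to its product bond order.

Now the pairing of C6 with C1 and O9 with C2: here the transition state shows lengths of 2.38 Å for C6-C1 and 2.00 Å for O9-C2 at the transition state of the substituted carbon at carbon path. C6-C1 has covered 26% of the way to its product bond order, and O9-C2 has covered 32% of the way to its product bond order.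

How far along the path do these two structures stand? The transition state is early in both paths.

With both saddle points in view, what separates them in energy? Side by side, the barrier in electronic energy above the separated molecules at ωB97M-V/def2-TZVP//B3LYP-D3(BJ)/def2-SVP in the gas phase of the substituted carbon at oxygen path lies 2.3 kcal/mol above that of the substituted carbon at carbon path. For the choice between the two, the substituted carbon at carbon path is favoured over the substituted carbon at oxygen path, of the paths computed.

What about the two closed rings? In the calculation, the reaction energy in electronic energy between the separate, relaxed molecules of the two sides at ωB97M-V/def2-TZVP//B3LYP-D3(BJ)/def2-SVP in the gas phase on the substituted carbon at oxygen path, -52.0 kcal/mol, is higher than that on the substituted carbon at carbon path, -54.8 kcal/mol.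

What does the method behind the geometries give for the same two barriers? There, the barrier in electronic energy above the separated molecules at B3LYP-D3(BJ)/def2-SVP in the gas phase on the substituted carbon at carbon path, 7.3 kcal/mol, is lower than that on the substituted carbon at oxygen path, 11.3 kcal/mol.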